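What does this step do to its atoms, and what stands on each of its two sides?

Start from the drawing, `CC(=O)[N-:5][N+:1](C)=[CH2:6].COC(=O)[CH:4]=[CH2:7]>>COC(=O)[C@@H:4]1[N:5](C(C)=O)[N:1](C)[CH2:6][CH2:7]1`, and from the groups at its reacting atoms: an acetyl group sits on N5, a methyl group on N1, and a methoxycarbonyl group on C4. As drawn, from left to right, this step is a 1,3-dipolar cycloaddition of an azomethine imine to an alkene.

Now take the left side one molecule at a time. One molecule, `[CH2:6]=[N+:1](C)[N-:5]C(C)=O`, has a chain of three atoms, C6, N1 and N5. Its C6-N1 bond is drawn double, N1 carries a formal positive charge, N5 carries a formal negative charge, and C6 is a methylene end. The other molecule, `[CH2:7]=[CH:4]C(=O)OC`, is methyl acrylate. Its C7-C4 bond is drawn double, and C7 is a methylene end.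

The right side holds one molecule, `COC(=O)[C@H:4]1[CH2:7][CH2:6][N:1](C)[N:5]1C(C)=O`, a saturated five-membered ring with two neighbouring nitrogen atoms. Two new bonds stand in it. C6-C7 forms between the two methylene ends, and N5-C4 forms between the nitrogen that carried the negative charge and the carbon that bears the ester group. No pair of bonded atoms comes apart: C6-N1 drops to a single bond, and C7-C4 drops to a single bond. N1 and N5 carry no formal charge on the right side. C4 is drawn there as a stereocentre, with one configuration.

Both reaction energies are taken between the separate, relaxed molecules of the two sides, the reactant side's energy being taken off the product side's; the geometries, the harmonic frequencies and the energies all come from one level, B3LYP-D3(BJ)/def2-SVP in the gas phase; the class is one in which two molecules become one; free energies are for ideal gases at 298.15 K, each species at 1 atm. This step's reaction energy: -47.7 kcal/mol in electronic energy, -29.6 kcal/mol in free energy; the correction is +18.1 kcal/mol. +14.4 kcal/mol is the entropy term by itself: two freely moving molecules have become one, which trades translation and rotation for vibration; beside the entropy term stands +3.7 kcal/mol of zero-point energy and thermal enthalpy. Across all classes, over 22,021 computed steps in which two molecules become one (none larger than 28 non-hydrogen atoms), +18.1 kcal/mol is the median correction, and from +16.1 kcal/mol to +19.7 kcal/mol lie four in five; for a similar step of a class not counted here: add 18.1 kcal/mol to its electronic reaction energy; margin 2.0 kcal/mol. That margin comes from the classes counted, most of them cycloadditions, and does not hold for every class: many steps that join two molecules add only about 15 kcal/mol. Counting this class alone, 238 steps give a median correction of +18.7 kcal/mol, four in five between +17.7 kcal/mol and +19.7 kcal/mol; this step lies inside that range. To estimate the reaction energy in free energy of a further step of this class, add 18.7 kcal/mol to its electronic reaction energy and allow 1.0 kcal/mol, that range's farthest reach from its median; neither margin says how accurate a reaction energy is at this level: each measures the spread of the correction. For this step the coarser estimate, -29.6 kcal/mol, meets the computed value to the tenth. The class's rule, worked likewise: -47.7 kcal/mol plus 18.7 kcal/mol gives -29.0 kcal/mol, 0.6 kcal/mol from the computed -29.6 kcal/mol, inside the class's margin of 1.0 kcal/mol; the nearer estimate is the coarser one.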